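`C[C@@H:7]([C:3](=[O:1])[NH:2][c:4]1[cH:5]nc(OC)nc1)[C@H]1CC[C@@H](c2ccnc3ccc(F)cc23)CC1`

The molecule holds a pyrimidine ring, a cyclohexane ring and a quinoline ring system. The pyrimidine carries a methoxy group on the carbon between its ring nitrogens and, at C4, the amide nitrogen N2. The acyl carbon C3 leads to the branched carbon C7, which bears a methyl group and the cyclohexane, and the opposite carbon of the cyclohexane carries the fluorinated quinoline.

`C[C@@H:7]([C:3](=[O:1])[NH:2][c:4]1[cH:5]nc(OC)nc1)[C@H]1CC[C@@H](c2ccnc3ccc(F)cc23)CC1`

The moving part is C3-N2, the bond between the carbonyl carbon and N2. What happens here is a turn about the bond from carbon to nitrogen in an N-aryl amide. The side of O1 is held by C4 at the outset and by H2 at the finish. OrbMol v2 (a neural network potential) yielded energies and geometries.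

The forecaster began from the amide link C3-N2, where electrons from N2 fed into the carbonyl and gave the bond partial double-bond character. It judged the form at the outset the favoured one, with the aryl carbon C4 on the oxygen side and the branched acyl group clear of the ring, and it placed the finish above the outset, as the ring there lay against C7. At the top it pictured N2 turned out of the carbonyl plane and pyramidalized, with the amide resonance lost. It took a simple alkyl secondary amide as its yardstick and reasoned that the electron-poor pyrimidine already drew on N2, weakening the resonance at the outset, stabilizing the twisted form and reducing the barrier. It gave the remote methoxy group little weight and counted the branching at C7 as a small further help, though the ring still had to pass that group. For the axis, it reasoned that the lost double-bond character stretched C3-N2 toward a single bond.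

Energies are gas-phase electronic energy, counted from the starting form. The calculation gave a barrier of 16.2 kcal/mol. One starting conformer underlies the barrier. The end lies at 0.5 kcal/mol against the start, which counts as level. The bonds around the carbonyl carbon C3 come next. C3-N2 goes from 1.37 Å at the outset to 1.46 Å at the top and to 1.38 Å at the finish. At the top C3-O1 is 1.20 Å; it is 1.22 Å at the outset and 1.21 Å at the finish. C3-C7 stands at 1.51 Å at the top, against 1.52 Å at the outset and 1.52 Å at the finish. The geometry at N2 follows. The sum of the three bond angles at N2 reads about 330° at the top, against 360° at the outset and 360° at the finish. The torsions about the moving bond trace the path. At the top the torsion angle O1-C3-N2-H2 comes to 65°; it is about 180° at the outset and about 5° at the finish. At the top the torsion O1-C3-N2-C4 comes to -56°; it is about 5° at the outset and about 180° at the finish. At the top C4 and H2 straddle the carbonyl plane and lean toward O1. Only one of the two paths over the top was followed. At the top the tilt about C4-N2, counted from flat, comes to about 80°; it is about 10° at the outset and about 80° at the finish. A turn about C4-N2 comes with the motion. The potential mimics ωB97M-V in def2-TZVPD. The verdicts on the forecast remain. The guess of 15.5 kcal/mol for the barrier came out 0.7 kcal/mol too low. The forecast of 1.44 Å for the axis at the saddle point turned out 0.02 Å too short.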